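`O=C[C:3](C[O:4][CH:2]=O)=[O:9]`

A ring of four atoms, C3, O4, C2 and O9, holds every bond change at the saddle point of the step `O=C[C:3](C[O:4][CH:2]=O)=[O:9]>>O=C[C:3]1([O:9][CH:2]=O)C[O:4]1`. The bonds that change in this step: two carbon-oxygen bonds form, a carbon-oxygen bond breaks and a carbon-oxygen double bond becomes a single bond; the members of its class, steps that start from one molecule, drawn from two public data sets and recomputed here, share this pattern. Membership goes by the changing bonds and by which of them share an atom, not by what else the molecule bears; the largest member has 10 non-hydrogen atoms. The reactant is an open-chain formate ester and holds no ring. C3 is a ketone carbon: it holds O9 by a double bond and bears a formyl group and a methylene group. That methylene group links C3 to O4, the ester oxygen, and O4 is bonded in turn to C2, the formate carbon, which bears one hydrogen and a carbonyl oxygen without a label. The reactant thus has three carbonyl groups: the ketone at C3, the formyl group on C3 and the formate carbonyl at C2. Both structures are neutral. In the step, the C3-O4 bond forms and the C2-O4 bond breaks, which takes O4 from the formate carbon to the ketone carbon. The C2-O9 bond forms and the C3-O9 bond drops to a single bond. The product is an epoxide: new in it is a three-membered ring of C3, O4 and the methylene carbon, and C3 now bears O9 as the ester oxygen of the formate. The two barriers are taken from the minimum at the reactant end of the path; one level serves throughout, B3LYP-D3(BJ)/def2-SVP in the gas phase, for geometries and harmonic frequencies too; in this class one molecule passes through the saddle point. Zero-point energy is what a molecule's vibrations keep at absolute zero; a barrier takes in its change from starting point to saddle point. In electronic energy the barrier is 61.1 kcal/mol, with zero-point energy 59.8 kcal/mol: this step's correction comes to -1.3 kcal/mol. Among 65 steps of this class the correction runs from -3.2 kcal/mol to -1.1 kcal/mol in four cases of five, with -1.8 kcal/mol as its median; the step told here lies inside that range. An estimate for a further step of the class: its electronic barrier with 1.8 kcal/mol taken off, give or take 1.4 kcal/mol; at least four counted steps in five bear that out. Applied here the rule yields 59.3 kcal/mol, the calculation 59.8 kcal/mol; that leaves 0.5 kcal/mol, which is inside the margin.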